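`F[C:3]1=[CH:7][CH2:9]C[CH2:1]1`

Fluorine sits on C3, at one end of the double bond between C3 and C7, and it is the only group on the ring apart from hydrogens. Next to C3 stands C1, which carries H1 and a second hydrogen. Next to C7 stands C9, which carries H9 and a second hydrogen. C7 itself carries a single hydrogen. A plain methylene carbon with no label links C1 and C9. The reactant `F[C:3]1=[CH:7][CH2:9]C[CH2:1]1` is a ring of five carbon atoms.

As drawn, from left to right, this step is a loss of dihydrogen from a five-membered ring (a 1,4-elimination across the ring).

The drawings tell us what has to change. C1-H1 breaks, H9-C9 breaks and H9-H1 forms. C3-C1 rises to a double bond, C9-C7 rises to a double bond, and C7-C3 drops to a single bond. What stays behind is `F[C:3]1=[CH:1]C[CH:9]=[CH:7]1`, with fluorine still on C3 and the methylene carbon still linking C1 and C9. Every atom that moves or changes its bonding sits in that one ring, and the only thing to leave is dihydrogen.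

What would a chemist bet on with only these drawings in hand? The forecaster reasoned that no intermediate should form and that the bonds should change in one stage. It reasoned that two strong carbon-hydrogen bonds would have to loosen before the new bond paid anything back, and it expected the barrier to come from that cost. The forecaster expected the products to lie well above the reactant, and it reasoned that so uphill a step should have a late transition state. Fluorine should also break the balance between the two departing hydrogens. The forecaster thought fluorine would draw electron density from C3 and from the adjacent C1. The forecaster reasoned that this would make H1 the more proton-like hydrogen and that such a hydrogen should loosen sooner, so C1-H1 should change ahead of H9-C9.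

Now for the path itself, and first for how its numbers are to be read. Barriers are counted from the minimum at the reactant end of the path; unless something else is named they are given in electronic energy, in the gas phase, at B3LYP-D3(BJ)/def2-SVP. The charges are IAO charges and the bond orders are of Wiberg's kind, in the IAO basis.

Where does the transition state lie? The transition state lies at 41% of the stretch of the path in which the bonds change. Three contacts deserve our attention at that summit, the forming link between the two hydrogens and the two bonds that tie them to the ring: at 41% of the stretch of the path in which the bonds change the electronic energy at B3LYP-D3(BJ)/def2-SVP in the gas phase is 62.2 kcal/mol above the minimum at the reactant end of the path, with H9-H1 at 0.99 Å (bond order 0.49), H9-C9 at 1.58 Å (0.40), C1-H1 at 1.57 Å (0.39).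

How high is that summit? The calculation gives a 62.2 kcal/mol barrier in electronic energy above the minimum at the reactant end of the path at B3LYP-D3(BJ)/def2-SVP in the gas phase. Beside it stands a 66.0 kcal/mol barrier in electronic energy above the minimum at the reactant end of the path at ωB97M-V/def2-TZVP//B3LYP-D3(BJ)/def2-SVP in the gas phase. On the height of the climb, the blind forecast of 62.0 kcal/mol for the barrier in electronic energy above the minimum at the reactant end of the path at B3LYP-D3(BJ)/def2-SVP in the gas phase came out 0.2 kcal/mol too low, which counts as a hit.

Next comes the question of where that summit sits in terms of bond change. The blind forecast that the transition state would be late does not hold: judged by how far the bond changes have come, the transition state is central.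

Do the two departing hydrogens come off one after the other? Fluorine stands on just one side of the ring, so this is the place to compare the two sides. C1-H1 and H9-C9 are about equally far along at the transition state. C1-H1 is half changed at 36% of the stretch of the path in which the bonds change. H9-C9 is half changed at 36% of that stretch. As to the sequence, the blind forecast that C1-H1 would change before H9-C9 along the path does not hold: along the path C1-H1 and H9-C9 change together.

That leaves the overall course of the path. Regarding its shape, the forecast that the path would run in one stage holds: along the path the bonds change in one stage.

Past the summit, the same three contacts are worth a second look, on the way toward the ring with its two double bonds and the departing dihydrogen. At 74% of the stretch of the path in which the bonds change the electronic energy at B3LYP-D3(BJ)/def2-SVP in the gas phase is 52.1 kcal/mol above the minimum at the reactant end of the path, with H9-H1 at 0.78 Å (bond order 0.85), H9-C9 at 1.94 Å (0.10), C1-H1 at 1.92 Å (0.10).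

At 74% of that stretch the path is not yet at its end: the energy there lies 19.6 kcal/mol above the minimum at the product end of the path. The step as drawn carries a reaction energy of 32.5 kcal/mol in electronic energy between the minima at the two ends of the path at B3LYP-D3(BJ)/def2-SVP in the gas phase.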